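You start from the groups at the reacting atoms, and you read them off this drawing: `C/[C:4](N)=[C:2](\N)C[C:3](=O)[OH:7]>>C[C:4](N)([OH:7])[C:2]1(N)C[C:3]1=O`. This step is classed by the bonds that change in it: a carbon-carbon bond forms, a carbon-oxygen bond forms, a carbon-oxygen bond breaks and a carbon-carbon double bond becomes a single bond; the other members are steps that start from one molecule, taken from a public data set and computed anew, that share this pattern. Of a structure only the changing bonds, and which of them have an atom in common, decide on membership; 10 non-hydrogen atoms is the largest member's size. What do you see on the alkene? C4 carries a methyl group and an amino group, C2 carries an amino group and a methylene group, and the double bond joins C2 and C4. Where does that methylene group lead? It leads straight to C3, the carbon of a carboxylic acid, which holds a carbonyl oxygen and the hydroxyl oxygen O7. The reactant is a single open-chain molecule, an alkene with two amino groups and an acid group at the end of its side arm. Which bonds change? Two bonds form, C3-C2 and C4-O7. C3-O7 breaks, and C2-C4 drops to a single bond. At the saddle point the reacting atoms C2, C3, O7 and C4 make a ring of four atoms. And what is new in the product? You find a three-membered ring of C2, the methylene carbon and C3, with C3 now a ketone carbon, and you find the hydroxyl group O7 on C4, beside its methyl and amino groups. Both barriers are electronic energies in the gas phase, counted from the minimum at the reactant end of the path, on geometries from B3LYP-D3(BJ)/def2-SVP. This step's barrier reads 80.0 kcal/mol at M06-2X/def2-TZVP and 77.3 kcal/mol at ωB97M-V/def2-TZVP, a move by -2.7 kcal/mol. Eight of ten of the 125 steps of its class computed alike show a move between -3.8 kcal/mol and -1.8 kcal/mol, with a median of -2.7 kcal/mol: this step lies inside that span. With the median of the class added, the barrier at M06-2X/def2-TZVP met the one at ωB97M-V/def2-TZVP within 1.1 kcal/mol in eight of ten or more of the counted steps; the same sum and allowance serve for a next step computed alike. If nothing is added, this step's barrier at M06-2X/def2-TZVP is 2.7 kcal/mol off the one at ωB97M-V/def2-TZVP; once the median is added the distance is 0.0 kcal/mol (the sum: 77.3 kcal/mol): within the allowance. This step is itself among the 125 steps counted.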